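`C[C:4]1=[C:7](Br)[CH2:6]S[CH2:9]1>>C[c:4]1[c:7](Br)[cH:6]s[cH:9]1.[H][H]`

`C[C:4]1=[C:7](c2cccc(C#N)c2)[CH2:6]S[CH2:9]1>>C[c:4]1[c:7](-c2cccc(C#N)c2)[cH:6]s[cH:9]1.[H][H]`

Read from left to right, both reactions drawn here are of one class: each is a loss of dihydrogen from a five-membered ring (a 1,4-elimination across the ring).

Same in both: a five-membered ring of four carbons and one sulfur, with one carbon-carbon double bond and a methyl group on one carbon of that double bond. By labels, the ring runs C4, C7, C6, sulfur, C9 and closes on C4; the double bond is C7-C4, and the methyl group sits on C4. C6 and C9 are the two methylene carbons, one on each side of the sulfur. The reacting hydrogens are H6 on C6 and H9 on C9. H6-C6 breaks, C9-H9 breaks, and H6-H9 forms. In the ring, C7-C4 drops to a single bond. C6-C7 rises to a double bond, and C4-C9 rises to a double bond. The one changed group sits on C7: the bromo member has a bromine atom there, and the 3-cyanophenyl member has a phenyl ring bonded through one of its carbons, with a cyano group meta to that bond. C7 carries neither reacting hydrogen; it is next to C6, which carries H6, and it stands two bonds from C9, through C4. The products are dihydrogen, from H6 and H9, and a thiophene ring with the methyl group on C4, the changed group on C7, and one hydrogen each on C6 and C9.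

At 1.0 kcal/mol or less a gap counts as too close to call; each structure is the one optimised in the gas phase, with the solvent model added by a single-point calculation; both members' barriers are counted from the reactant at its lowest located minimum; all barriers here are electronic energies from one level, B3LYP-D3(BJ)/def2-SVP.

The bromo member's barrier stands at 61.9 kcal/mol and the 3-cyanophenyl member's at 59.3 kcal/mol in the gas phase; the 3-cyanophenyl member's is the lower by 2.6 kcal/mol.

In a conductor-like polarizable continuum model of toluene the calculation gives 62.1 kcal/mol for the bromo member and 59.6 kcal/mol for the 3-cyanophenyl member; the gap is 2.5 kcal/mol, and the lower barrier is the 3-cyanophenyl member's.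

The change from the gas phase to the conductor-like model of toluene moves the bromo member's barrier by +0.2 kcal/mol and the 3-cyanophenyl member's by +0.3 kcal/mol; the gap between the two, counted as the 3-cyanophenyl member's barrier less the bromo member's, changes from -2.6 kcal/mol to -2.5 kcal/mol, by 0.1 kcal/mol.

Among 245 counted pairs that 213 reactions of the class form, a single barrier moves by a median of 0.3 kcal/mol, the gap of a pair by a median of 0.1 kcal/mol, signs left aside; eight of ten gaps stay within 0.1 kcal/mol; 72 of the pairs have a gap that is called in the gas phase: in the conductor-like model of toluene the order is kept in 64 of these, turned round in none and too close to call in 8; this pair is one of those counted.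

For a further pair of this class, the estimate of the gap in the conductor-like model of toluene is the gap in the gas phase, to within 0.1 kcal/mol in eight cases of ten; a single barrier is another matter: its median move, 0.3 kcal/mol, is at least twice the gap's, 0.1 kcal/mol; these numbers leave aside how near the continuum model comes to the truth.

Here the gap moves by 0.1 kcal/mol, which is within the allowance of 0.1 kcal/mol; the 3-cyanophenyl member has the lower barrier in the gas phase and in the conductor-like model of toluene alike: the order holds.

How often such an estimate holds was counted on some computed cases of the class; for further cases it may hold less often.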